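This case begins with a forecast made from structures alone. The forecaster could see the two molecules, the bonds that change, the level, the medium and what was asked; every number of the calculation stayed hidden from it. Partner A is `[NH2:3][CH:4]=O`, which bears H3, N3, C4 and H4, and partner B is `[H]/[N:8]=[CH:5]/[CH:1]=[CH2:6]`, which bears C1, C5, C6 and N8. The bonds C4-H4 and N3-H3 break, H4-C1 and H3-N8 form, and the new bond C5-C6 closes a three-membered ring of C1, C5 and C6. N3-C4 rises to a double bond, while C5-N8 and C1-C6 each drop to a single bond. On the product side stand `NC1CC1` and `N=C=O`.

The forecaster pictured a demanding transition state for a group transfer joined to a ring closure. It reasoned that partner A would give up two strong bonds to hydrogen for one new carbon-nitrogen double bond. The forecaster argued that partner B would trade its conjugated system for the new ring. It concluded that the driving forces should be weak. The forecaster thought that some polarisation at the two hydrogens would help, but that the cost of lining up two molecules in a cycle would remain. The forecaster inferred a figure for the barrier from these costs. It judged that the transition state would be late. Ring closure was expected to trail the hydrogen transfers, with C5-C6 still long but clearly bonding. The forecaster thought H3-N8 should be short, since nitrogen accepts that hydrogen readily.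

The first matter is the height of the climb. What follows is electronic energy at ωB97M-V/def2-TZVP on geometries from B3LYP-D3(BJ)/def2-SVP in the gas phase wherever nothing else is named, with each barrier counted from the separated molecules. Two figures stand for it. One is a 56.4 kcal/mol barrier in electronic energy above the separated molecules at B3LYP-D3(BJ)/def2-SVP in the gas phase. The other is a 69.7 kcal/mol barrier in electronic energy above the separated molecules at ωB97M-V/def2-TZVP//B3LYP-D3(BJ)/def2-SVP in the gas phase, and the blind forecast of 60.0 kcal/mol for the barrier in electronic energy above the separated molecules at ωB97M-V/def2-TZVP//B3LYP-D3(BJ)/def2-SVP in the gas phase lies 9.7 kcal/mol under the calculated value.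

The cost of reaching the saddle point can be divided between the molecules. The electronic distortion energy of partner A at B3LYP-D3(BJ)/def2-SVP in the gas phase, 111.0 kcal/mol, is larger than that of partner B, 42.7 kcal/mol. Against that stands an electronic interaction energy of -97.2 kcal/mol between the two distorted partners at the transition state at B3LYP-D3(BJ)/def2-SVP in the gas phase. Among the frontier orbitals of the two molecules, the gap from the HOMO of partner B to the LUMO of partner A at B3LYP-D3(BJ)/def2-SVP, 7.9 eV, is larger than the gap from the HOMO of partner A to the LUMO of partner B at B3LYP-D3(BJ)/def2-SVP, 5.6 eV.

The geometry of the saddle point comes next. The optimised structure has H3-N8 at 1.07 Å at the transition state, beside H3-N8 at 1.02 Å at the product end of the path. The blind forecast of 1.25 Å for H3-N8 at the transition state is 0.18 Å longer than the calculated value. For the ring closure the structure has C5-C6 at 2.20 Å, beside C5-C6 at 1.52 Å at the product end of the path. The blind forecast of 2.00 Å for C5-C6 at the transition state is 0.20 Å shorter than the calculated value. For the remaining bonds at H3 and H4, the calculation has N3-H3 at 1.67 Å, C4-H4 at 1.42 Å and H4-C1 at 1.31 Å.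

Lengths alone leave the electronic picture open. By bond order is meant the Wiberg bond order in the IAO basis, by charge the IAO charge, at B3LYP-D3(BJ)/def2-SVP. Around the closing ring, the calculation has a C5-C6 bond order of 0.30 at the transition state, with a C1-C6 bond order of 1.29 and a C5-N8 bond order of 1.53 on the adjoining bonds. On the side of partner A stands an N3-C4 bond order of 1.61. The two molecules carry a net charge of -0.01 e on partner A at the transition state and a net charge of 0.01 e on partner B at the transition state. At C6 the calculation has -0.22 e on C6 at the reactant end of the path and -0.39 e on C6 at the transition state.

How far have the bonds come at the saddle point? Around H3, N3-H3 has covered 79% of the way to its product bond order, and H3-N8 has covered 76% of the way to its product bond order. Around H4, C4-H4 has covered 58% of the way to its product bond order, and H4-C1 has covered 54% of the way to its product bond order. For the ring bond, C5-C6 has covered 30% of the way to its product bond order. The several forming and breaking bonds have made 60% of their change in bond order on average, with a synchronicity of 0.85 at the transition state. Along the path the bonds change in one stage. Along the path H3-N8 changes before C5-C6. The blind forecast that the transition state would be late does not hold: the saddle point is central.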